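`F[C:6]([CH:8]=[CH2:2])=[CH2:9].N#C/[CH:5]=[CH:4]/Cl`

Six carbon atoms make up the ring in which everything happens: C2, C8, C6 and C9 of the diene `[CH2:2]=[CH:8][C:6](=[CH2:9])F`, and C5 and C4 of its partner `N#C/[CH:5]=[CH:4]/Cl`. C2-C5 forms and C9-C4 forms. C8-C6 rises to a double bond, while C2-C8, C6-C9 and C5-C4 each drop to a single bond. The six-membered product is `N#C[C@H]1CC=C(F)C[C@@H]1Cl`, and the saddle point is the endo one. How high is the barrier? Before any figure can mean something, a sceptic asks which kind of energy is quoted, and from where the count starts.

The convention has to be fixed at the outset: energies are given in electronic energy at ωB97M-V/def2-TZVP//B3LYP-D3(BJ)/def2-SVP in the gas phase, unless something else is named, and a barrier is counted from the separated molecules. On that footing the calculation finds a barrier of 21.8 kcal/mol in electronic energy above the separated molecules at ωB97M-V/def2-TZVP//B3LYP-D3(BJ)/def2-SVP in the gas phase.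

What does the vibrational ground state do to this figure? With that term included the saddle point stands at a barrier of 23.3 kcal/mol in electronic energy with zero-point energy above the separated molecules at ωB97M-V/def2-TZVP//B3LYP-D3(BJ)/def2-SVP in the gas phase. And the thermal terms? Here going from electronic energy to enthalpy at B3LYP-D3(BJ)/def2-SVP in the gas phase moves the barrier, counted from the separated molecules, by 0.7 kcal/mol, which counts as about the same. The next question is what remains when two molecules have to become one species in a free energy. The computed answer is a barrier of 36.2 kcal/mol in free energy (harmonic, 1 atm) above the separated molecules at ωB97M-V/def2-TZVP//B3LYP-D3(BJ)/def2-SVP in the gas phase. Does the handling of the softest vibrations matter? Treated the other way, the same saddle point has a barrier of 36.7 kcal/mol in free energy (low modes after Grimme, 1 atm) above the separated molecules at ωB97M-V/def2-TZVP//B3LYP-D3(BJ)/def2-SVP in the gas phase.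

One convention is still open. The standard state of a free energy for dissolved species is a fixed reference concentration of one mole per litre for every species, in place of a reference pressure. Referred to it, the step shows a barrier of 34.8 kcal/mol in free energy (low modes after Grimme, 1 M) above the separated molecules at ωB97M-V/def2-TZVP//B3LYP-D3(BJ)/def2-SVP in the gas phase.

Now the starting point. The two partners can meet in a complex ahead of the saddle point; what is the climb from there? Counted so, the optimised structures yield a barrier of 22.6 kcal/mol in electronic energy above the complex of the two partners at ωB97M-V/def2-TZVP//B3LYP-D3(BJ)/def2-SVP in the gas phase. How does the free energy look from this zero? It comes out as a barrier of 25.8 kcal/mol in free energy (low modes after Grimme, 1 M) above the complex of the two partners at ωB97M-V/def2-TZVP//B3LYP-D3(BJ)/def2-SVP in the gas phase.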